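Take the reaction as drawn, and look with me at what sits on its reacting atoms: `Clc1cccc(-c2ccccc2[C:6]2=[CH:8][C:3](=[O:1])[C:5](=[O:7])[O:10]2)c1>>Clc1cccc(-c2ccccc2[C:6]([CH:8]=[C:3]=[O:1])=[O:10])c1.[C-:5]#[O+:7]`. The step drawn here, read from left to right, is a loss of carbon monoxide from a furan-2,3-dione to an alpha-oxoketene.

Start with the reactant. You see a five-membered ring of one oxygen and four carbons. Which atoms are they? O10 is the ring oxygen, bonded to C5 and to C6. C5 also carries O7 outside the ring, and O10, C5 and O7 form a cyclic ester group. Beside C5 stands C3, a ketone carbon bearing O1, so the two carbonyl groups are neighbours. C3 is joined to C8, which bears the one hydrogen of the ring and is double-bonded to C6. And what sits on C6? A phenyl ring, which carries at its ortho position a second phenyl ring, with a chlorine meta to the link between the two. None of the bonds in this biaryl group changes.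

Now, which bonds break? Two of them: O10-C5 and C5-C3. You will notice that both are bonds to C5, so C5 departs from the ring with O7 and nothing else. That pair is the carbon monoxide on the right of the arrow, and C5-O7 rises to a triple bond. What becomes of the remaining atoms? O10 is now bonded to C6 alone, and O10-C6 rises to a double bond, which gives a ketone on the carbon that still bears the biaryl group. C8-C6 drops to a single bond. C3-C8 rises to a double bond, and C3 now bears just C8 and O1: this is the ketene end of the product, with C8 keeping its hydrogen.

B3LYP-D3(BJ)/def2-SVP for energies, geometries and harmonic frequencies alike, an ideal gas at 298.15 K and 1 atm; in this class one molecule passes through the saddle point, and barriers count from the reactant at its lowest located minimum. From electronic to Gibbs free energy a barrier adds three changes: zero-point energy, thermal enthalpy, and entropy times minus the temperature. In electronic energy 29.1 kcal/mol, in free energy 25.2 kcal/mol: this reaction's correction comes to -3.9 kcal/mol. One molecule keeps its translation and nearly all its rotation: the entropy term alone comes to -1.7 kcal/mol. 313 reactions counted for the class: a median correction of -4.0 kcal/mol, four in five between -4.5 kcal/mol and -3.2 kcal/mol; here it lies inside that range. For a further reaction of the class: its electronic barrier less 4.0 kcal/mol, margin 0.8 kcal/mol: enough in at least four of five counted reactions. Here: 29.1 kcal/mol less 4.0 kcal/mol leaves 25.1 kcal/mol, against 25.2 kcal/mol computed: 0.1 kcal/mol apart, inside the margin.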